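The methoxy member: `CO[C@H:9]1[CH2:7][C:2](C(F)(F)F)=[N:6]1>>CO/[CH:9]=[N:6]/[C:2](C(F)(F)F)=[CH2:7]`. The fluoro member: `FC(F)(F)[C:2]1=[N:6][C@H:9](F)[CH2:7]1>>FC(F)(F)[C:2](=[CH2:7])/[N:6]=[CH:9]/F`. Each of the two reactions drawn here, read from left to right, is a four-electron ring opening of a 1-azetine.

The single change in constitution between the two structures is the group on C9: the methoxy member carries a methoxy group there, bound through its oxygen, and the fluoro member carries a fluorine atom. All else in the two reactants is drawn alike, apart from the opposite handedness at C9, which does not affect the barriers. Each reactant is a four-membered ring holding one carbon-nitrogen double bond. Going round the ring, C2 is doubly bonded to N6, N6 is singly bonded to C9, C9 is bonded to the methylene carbon C7, and C7 closes the ring back to C2. C2 bears a trifluoromethyl group; C9 also bears one hydrogen and is a stereocentre. In both reactions C7-C9 breaks and the ring opens. C7-C2 rises to a double bond, N6-C9 rises to a double bond, and C2-N6 drops to a single bond. The changed group thus stands on an atom that loses a bond, and it stays on C9 in the product. Each product is an open chain of C7, C2, N6 and C9 with two double bonds joined through C2-N6: a methylene end at C7, the trifluoromethyl group on C2, and at the other end C9 with its hydrogen and its methoxy group or fluorine atom.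

A gap is called only where it is larger than 1.0 kcal/mol; no structure is optimised anew in the solvent model: the geometries are the gas-phase ones; all barriers here are electronic energies from one level, B3LYP-D3(BJ)/def2-SVP; a barrier means, for both members, the height above the reactant at its lowest located minimum. In the gas phase, the methoxy member has a barrier of 21.5 kcal/mol and the fluoro member one of 26.6 kcal/mol: the two lie 5.1 kcal/mol apart, and the methoxy member has the lower barrier. In a conductor-like polarizable continuum model of toluene the barrier is 21.5 kcal/mol for the methoxy member and 26.9 kcal/mol for the fluoro member; the methoxy member's is the lower by 5.4 kcal/mol. The barriers move by 0.0 kcal/mol for the methoxy member and by +0.3 kcal/mol for the fluoro member between the gas phase and the conductor-like model of toluene; the gap between the two, counted as the fluoro member's barrier less the methoxy member's, changes from +5.1 kcal/mol to +5.4 kcal/mol, by 0.3 kcal/mol. Among 399 counted pairs that 336 reactions of the class form, by size, the median move is 0.2 kcal/mol for a barrier and 0.2 kcal/mol for a gap, and eight gaps of ten move by 0.5 kcal/mol or less; where the gap is called in the gas phase, in 266 pairs, the order holds in the conductor-like model of toluene in 256, turns in none and is too close to call in 10; this pair is among those counted. As for a further pair of this class, take the gap in the gas phase as the estimate of the gap in the conductor-like model of toluene, usually to within 0.5 kcal/mol; a barrier by itself moves by 0.2 kcal/mol in the median, no further than a gap (0.2 kcal/mol); these numbers are on the change of medium alone, not on how true the continuum model is. With 0.3 kcal/mol, the move of this pair's gap lies within the 0.5 kcal/mol that eight of ten keep; the pair's order holds: the methoxy member has the lower barrier in the gas phase and in the conductor-like model of toluene.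

How often such an estimate holds was counted on some computed cases of the class; for further cases it may hold less often.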